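At the reacting atoms of `Fc1ccc([C:9]#[N+:8][CH2-:6])cc1.FC[C:3]#[CH:4]>>FC[C:3]1=[CH:4][C:9](c2ccc(F)cc2)=[N:8][CH2:6]1`, C9 carries a para-fluorophenyl group, C6 carries two hydrogens, C3 carries a fluoromethyl group and C4 carries one hydrogen. As drawn, from left to right, this step is a 1,3-dipolar cycloaddition of a nitrile ylide to an alkyne. The nitrile ylide `[CH2-:6][N+:8]#[C:9]c1ccc(F)cc1` is a chain of three atoms, C9, N8 and C6, with a carbon-nitrogen triple bond at C9, a positive charge on N8 and a negative charge on the methylene end, C6. The alkyne `[CH:4]#[C:3]CF` has its triple bond between C3 and C4, and C4 is the terminal carbon. Two bonds form: C9-C4 joins the aryl-bearing end of the ylide to the terminal alkyne carbon, and C6-C3 joins the methylene end to the alkyne carbon with the fluoromethyl group. The product `FC[C:3]1=[CH:4][C:9](c2ccc(F)cc2)=[N:8][CH2:6]1` is neutral and has a new five-membered ring, with a double bond between C3 and C4 and a carbon-nitrogen double bond at C9. Gas phase, electronic energies, barriers from the separated molecules; the geometries come from B3LYP-D3(BJ)/def2-SVP. This step's barrier is 2.9 kcal/mol at B3LYP-D3(BJ)/def2-SVP and 4.3 kcal/mol at B3LYP-D3(BJ)/def2-TZVP: it moves by +1.4 kcal/mol. The moves of 415 steps computed alike in its class have the median +1.6 kcal/mol; the middle eight tenths reach from +1.3 kcal/mol to +2.2 kcal/mol: this step lies inside that span. On a next step computed alike the B3LYP-D3(BJ)/def2-SVP barrier and the class's median together estimate the barrier that B3LYP-D3(BJ)/def2-TZVP would give, allowance 0.6 kcal/mol: eight of ten or more of the steps counted came within the allowance. Taken as it is, this step's barrier at B3LYP-D3(BJ)/def2-SVP misses the one at B3LYP-D3(BJ)/def2-TZVP by 1.4 kcal/mol; with the median added it reads 4.5 kcal/mol and misses by 0.2 kcal/mol: within the allowance. This step is itself among the 415 steps counted.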